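The bonds at stake in `C[C@H:9]1[CH:6]=[C:4](c2cccc(C#N)c2)[CH2:7][C:1]1=[O:8]>>C/[CH:9]=[CH:6]\[C:4](c1cccc(C#N)c1)=[CH2:7].[C-:1]#[O+:8]`: C9-C1 and C7-C1 break, and no bond forms between atoms that were unconnected. Both breaking bonds sit at C1, the carbonyl carbon.

Reading the reactant around the ring: C1 carries O8 as a ketone, C7 is a methylene, C4 carries the aryl ring, C6 has one hydrogen, and C9 has one hydrogen and the methyl group and closes back onto C1. That makes a five-membered ring with one ring double bond, between C6 and C4. The aryl ring has a cyano group meta to C4, and none of its bonds changes in this step. C9 is a stereocentre.

Now the other side. C1 and O8 leave as carbon monoxide, with C1-O8 drawn triple there and double in the ketone. The remaining four carbons, C9, C6, C4 and C7, make an open chain. C9 and C7 have each lost their bond to C1. C9-C6 rises to a double bond, C4-C7 rises to a double bond, and C6-C4 drops to a single bond. The product is a conjugated diene with the methyl group on C9, a methylene end at C7 and the aryl ring on C4. Its C9-C6 double bond is drawn cis, with the methyl group and C4 on the same side, and C9 is a stereocentre no longer.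

Quick tally: two bonds gone, three bond orders up, one down, so the count balances, and one molecule becomes two. All six changes belong to the same step, with one saddle point between the ketone and the two products.

How high is that saddle point?

Energies are electronic, at B3LYP-D3(BJ)/def2-SVP; the barrier is counted from the minimum at the reactant end of the path; each number in a solvent rests on single points at the gas-phase geometries and is set against the gas phase; 0.5 kcal/mol or less counts as about the same. The calculation gives this loss of carbon monoxide a barrier of 57.5 kcal/mol in the gas phase. Acetonitrile raises the barrier by 2.5 kcal/mol in the conductor-like model and raises it by 4.0 kcal/mol in SMD. Toluene raises the barrier by 1.4 kcal/mol in the conductor-like model and raises it by 2.8 kcal/mol in SMD. In the conductor-like model the barrier comes out 1.1 kcal/mol higher in acetonitrile than in toluene. Charges are IAO charges. The labelled atoms are the ring carbons C1, C4, C6, C7 and C9 and the carbonyl oxygen O8: C9-C1 and C7-C1 break, C9-C6 and C4-C7 rise to double bonds, C6-C4 drops to a single bond, and C1-O8 goes from drawn double to drawn triple. At the transition state the labelled atoms bear 0.41 e less charge, signs aside, than at the reactant end of the path. In every 100 steps computed alike whose labelled atoms bear over 0.10 e less charge, signs aside, at the transition state, acetonitrile in the conductor-like model lowers the barrier in 31, raises it in 34 and leaves it about the same in 35: this step belongs to the 34 with the higher barrier; in SMD acetonitrile raises this step's barrier.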